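`Clc1ccccc1[C:9]([CH:6]=[C:5]=[O:7])=[O:2].C1C[C:4](=[O:10])C1`

In both reactions the partner is cyclobutanone, `O=C1CCC1`, and the reacting chain of the other molecule is the same: a ketene carbon C5 carrying O7, joined through C6 to the carbonyl carbon C9 with its oxygen O2. The 2-chlorophenyl member starts from `O=C=CC(=O)c1ccccc1Cl`, and its reaction runs `Clc1ccccc1[C:9]([CH:6]=[C:5]=[O:7])=[O:2].C1C[C:4](=[O:10])C1>>Clc1ccccc1[C:9]1=[CH:6][C:5](=[O:7])[O:10][C:4]2(CCC2)[O:2]1`. Two bonds form, O2-C4 and C5-O10. In the same step O2-C9 drops to a single bond, C9-C6 rises to a double bond, C6-C5 drops to a single bond and C4-O10 drops to a single bond. The product has a six-membered ring holding two oxygen atoms, joined in spiro fashion to the four-membered ring of the ketone.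

One thing differs: the group on C9, which is 2-chlorophenyl in one reaction and trifluoromethyl in the other. C9 takes part in neither new bond, yet two of its bonds change order, and it is bonded directly to O2, one end of the new bond O2-C4. C5, the carbon of the other new bond, lies two bonds away from C9. What does the exchange do to the barrier? And what happens at the transition state to each new bond, O2-C4 beside the group and C5-O10 at the ketene end?

Barriers are counted from the separated molecules; unless something else is named they are given in electronic energy, in the gas phase, at ωB97M-V/def2-TZVP//B3LYP-D3(BJ)/def2-SVP. In the calculation, from the trifluoromethyl member to the 2-chlorophenyl member the barrier in electronic energy above the separated molecules at ωB97M-V/def2-TZVP//B3LYP-D3(BJ)/def2-SVP in the gas phase goes up by 2.1 kcal/mol, from 0.5 kcal/mol to 2.6 kcal/mol. For comparison, the barrier in electronic energy above the separated molecules at B3LYP-D3(BJ)/def2-SVP in the gas phase for the 2-chlorophenyl member, -2.5 kcal/mol, is higher than that for the trifluoromethyl member, -4.7 kcal/mol.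

Now the two transition states. Bond orders are Wiberg bond orders in the IAO basis, at B3LYP-D3(BJ)/def2-SVP. Taking the two members side by side, the transition state is early in both members, and the mean share of their change in bond order that the two forming bonds have made at the transition state of the trifluoromethyl member, 26%, and that at the transition state of the 2-chlorophenyl member, 24%, are about the same. O2-C4 stands beside the exchanged group, and its length is the next thing to ask about. In the optimised structures, O2-C4 at the transition state of the trifluoromethyl member, 2.27 Å, is longer than that bond at the transition state of the 2-chlorophenyl member, 2.23 Å. What of the bond at the ketene end? Here C5-O10 at the transition state of the trifluoromethyl member, 1.84 Å, is shorter than that bond at the transition state of the 2-chlorophenyl member, 1.92 Å. Each member also allows its two distances to be read against one another. For the 2-chlorophenyl member, O2-C4 at the transition state of the 2-chlorophenyl member, 2.23 Å, is longer than C5-O10, 1.92 Å. For the trifluoromethyl member, C5-O10 at the transition state of the trifluoromethyl member, 1.84 Å, is shorter than O2-C4, 2.27 Å, and at the transition state of the trifluoromethyl member, O2-C4 is less advanced than C5-O10.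

How evenly do the two bonds change? On this point, the synchronicity at the transition state of the 2-chlorophenyl member, 0.65, is larger than that at the transition state of the trifluoromethyl member, 0.52. Each reaction ends at its spiro product, and the reaction energy in electronic energy between the separate, relaxed molecules of the two sides at ωB97M-V/def2-TZVP//B3LYP-D3(BJ)/def2-SVP in the gas phase for the trifluoromethyl member, -29.1 kcal/mol, and that for the 2-chlorophenyl member, -29.2 kcal/mol, are about the same. And the C5-O10 distance at the transition state: does it go along with the barrier here?

In this pair the lower barrier in electronic energy above the separated molecules at ωB97M-V/def2-TZVP//B3LYP-D3(BJ)/def2-SVP in the gas phase goes with the shorter C5-O10 distance at the transition state.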